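The drawing holds the groups on every reacting atom: `F[C:3]([CH:4]=[CH2:1])=[CH2:9].C/[N:8]=[CH:2]/c1ccncc1>>C[N:8]1[CH2:9][C:3](F)=[CH:4][CH2:1][C@H:2]1c1ccncc1`. Fluorine sits on C3, which is bonded to C4 and to C9. C1 and C9 are the two methylene ends of the diene. The imine carbon C2 carries a pyridine ring, and N8 carries a methyl group.

Which bonds change? C1-C2 forms and C9-N8 forms, and the product holds a ring of six atoms. C3-C4 rises to a double bond. C1-C4 drops to a single bond, C3-C9 drops to a single bond and C2-N8 drops to a single bond.

The step drawn here, read from left to right, is a hetero-Diels-Alder reaction of a diene with a heterodienophile.

How high should the climb be from the structures alone? The forecaster reasoned that the imine would be unactivated, with a methyl group on N8 and no protonation. The forecaster judged that neither the pyridine ring nor the fluorine would be a strong activating group. It expected a concerted barrier clearly above that of an activated partner.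

How far downhill should the step run? The forecaster reasoned that two sigma bonds would replace two pi bonds. It thought that the carbon-nitrogen pi bond among them would make the step less exothermic than an all-carbon case. It expected a clearly downhill reaction.

So how high is the saddle point? Energies are given in electronic energy at ωB97M-V/def2-TZVP//B3LYP-D3(BJ)/def2-SVP in the gas phase and a barrier is counted from the separated molecules, unless something else is named. The climb comes out as a 24.8 kcal/mol barrier in electronic energy above the separated molecules at ωB97M-V/def2-TZVP//B3LYP-D3(BJ)/def2-SVP in the gas phase. The blind forecast of 26.0 kcal/mol for the barrier in electronic energy above the separated molecules at ωB97M-V/def2-TZVP//B3LYP-D3(BJ)/def2-SVP in the gas phase lies 1.2 kcal/mol over the calculated value and counts as a hit.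

Where does the count start? The two partners also meet in a complex at the reactant end of the path, and that start gives a 27.2 kcal/mol barrier in electronic energy above the complex of the two partners at ωB97M-V/def2-TZVP//B3LYP-D3(BJ)/def2-SVP in the gas phase. The two zeros can be compared on the geometry's own level too. Counted from the complex of the two partners the barrier in electronic energy at B3LYP-D3(BJ)/def2-SVP in the gas phase is 4.0 kcal/mol higher than counted from the separated molecules. One caution: in a basis of this size each partner borrows the other's basis functions once the two are close, which lowers the complex and the transition state by a few kcal/mol against the separated molecules (basis-set superposition).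

What do other levels give on the same structures? On the geometries optimised at B3LYP-D3(BJ)/def2-SVP, the saddle point's and those of the minima on both sides, the barrier in electronic energy above the separated molecules in the gas phase comes to 16.9 kcal/mol at B3LYP-D3(BJ)/def2-SVP, 17.2 kcal/mol at B3LYP-D3(BJ)/6-31G(d), 20.7 kcal/mol at B3LYP-D3(BJ)/def2-TZVP, 20.6 kcal/mol at M06-2X/6-31G(d) and 24.8 kcal/mol at ωB97M-V/def2-TZVP. Each of these levels has its own shift. Set against B3LYP-D3(BJ)/def2-SVP, B3LYP-D3(BJ)/6-31G(d)//B3LYP-D3(BJ)/def2-SVP moves the barrier, counted from the separated molecules, by 0.3 kcal/mol: the two values count as about the same; both barriers are in electronic energy in the gas phase. Set against B3LYP-D3(BJ)/def2-SVP, B3LYP-D3(BJ)/def2-TZVP//B3LYP-D3(BJ)/def2-SVP raises the barrier, counted from the separated molecules, by 3.8 kcal/mol; both barriers are in electronic energy in the gas phase. Set against B3LYP-D3(BJ)/def2-SVP, M06-2X/6-31G(d)//B3LYP-D3(BJ)/def2-SVP raises the barrier, counted from the separated molecules, by 3.7 kcal/mol; both barriers are in electronic energy in the gas phase.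

What does a surrounding medium do to the climb? The barrier, counted from the separated molecules, rises by 1.1 kcal/mol on the way from the gas phase into a conductor-like polarizable continuum model of acetonitrile, at B3LYP-D3(BJ)/def2-SVP, in electronic energy. The barrier, counted from the separated molecules, moves by 0.2 kcal/mol on the way from the gas phase into the SMD (solvation model based on density) continuum model of acetonitrile, at B3LYP-D3(BJ)/def2-SVP, in electronic energy: the two values count as about the same. The barrier, counted from the separated molecules, moves by 0.6 kcal/mol on the way from the gas phase into a conductor-like polarizable continuum model of toluene, at B3LYP-D3(BJ)/def2-SVP, in electronic energy: the two values count as about the same. The barrier, counted from the separated molecules, moves by 0.2 kcal/mol on the way from the gas phase into the SMD (solvation model based on density) continuum model of toluene, at B3LYP-D3(BJ)/def2-SVP, in electronic energy: the two values count as about the same.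

Where does the step lead? The step brings a reaction energy that comes to -32.0 kcal/mol in electronic energy between the separate, relaxed molecules of the two sides at ωB97M-V/def2-TZVP//B3LYP-D3(BJ)/def2-SVP in the gas phase. The blind forecast of -32.0 kcal/mol for the reaction energy in electronic energy between the separate, relaxed molecules of the two sides at ωB97M-V/def2-TZVP//B3LYP-D3(BJ)/def2-SVP in the gas phase is exactly the calculated value and counts as a hit. The path brings a reaction energy that comes to -28.1 kcal/mol in electronic energy between the minima at the two ends of the path at ωB97M-V/def2-TZVP//B3LYP-D3(BJ)/def2-SVP in the gas phase. It shows a reaction energy that comes to -25.3 kcal/mol in electronic energy between the minima at the two ends of the path at B3LYP-D3(BJ)/def2-SVP in the gas phase.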